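Look at what sits around the reacting atoms in this reaction: `O=CC1(C=O)CC[C:3](=[O+:6][O-:2])CC1>>O=CC1(C=O)CC[C:3]2(CC1)[O:6][O:2]2`. The step drawn here, read from left to right, is a closure of a carbonyl oxide to a dioxirane. What do you see at C3? It belongs to a six-membered ring of carbons, with a methylene group on either side of it and no hydrogen of its own. Its third partner is O6, joined to it by a double bond, and O6 carries the positive formal charge. O6 in turn holds O2, a terminal oxygen with the negative formal charge. Where are the two formyl groups? Both stand on one ring carbon, across the ring from C3, with two methylene groups along each path between them. Which bonds change? C3-O2 forms, and C3-O6 drops to a single bond. What is new in the product? A three-membered ring of C3, O6 and O2 now shares C3 with the six-membered ring in a spiro junction. C3 bears two oxygens and its two methylene groups, and neither oxygen carries a formal charge.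

The geometries come from B3LYP-D3(BJ)/def2-SVP; the barriers, electronic energies in the gas phase, count from the reactant at its lowest located minimum. From B3LYP/def2-SVP to B3LYP-D3(BJ)/def2-SVP this step's barrier goes from 23.8 kcal/mol to 23.6 kcal/mol: by -0.2 kcal/mol. Computed alike, 32 steps of its class show a median move of 0.0 kcal/mol; eight of ten moves range from -0.9 kcal/mol to +0.3 kcal/mol: this step lies inside that span. A small median move, 0.0 kcal/mol: the allowance is what to mind; take what B3LYP/def2-SVP gives for the barrier of a next step computed alike, add the class's median, and the result estimates the B3LYP-D3(BJ)/def2-SVP barrier within an allowance of 0.9 kcal/mol: in eight of ten cases or more a counted step stayed within the allowance. This step's own barriers, 23.8 kcal/mol at B3LYP/def2-SVP and 23.6 kcal/mol at B3LYP-D3(BJ)/def2-SVP, differ by 0.2 kcal/mol; once the median is added the distance is 0.2 kcal/mol (the sum: 23.8 kcal/mol): within the allowance. This step is not among the 32 steps counted.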